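`CC[C:3]#[N+:2][CH2-:8].CO[C:6]#[C:1]C>>CC[C:3]1=[N:2][CH2:8][C:1](C)=[C:6]1OC`

`CC[C:3]#[N+:2][CH2-:8].C[C:1]#[C:6]C(F)(F)F>>CC[C:3]1=[N:2][CH2:8][C:1](C)=[C:6]1C(F)(F)F`

As drawn, from left to right, either reaction is a 1,3-dipolar cycloaddition of a nitrile ylide to an alkyne.

One swap separates the two: the group on C6 is methoxy in the methoxy member, bonded through its oxygen, and trifluoromethyl in the trifluoromethyl member, bonded through its carbon. Everything else is drawn alike. The ylide is the same molecule in both: C8 is a methylene end with the formal negative charge, N2 has the formal positive charge, and N2 is triple-bonded to C3, which carries an ethyl group. The partner is an alkyne with C1 and C6 as its two triple-bonded carbons, and C1 carries a methyl group. Two bonds form, C3-C6 and C8-C1, and none breaks. C6-C1 is triple in the alkyne and double in the product; the nitrogen-carbon triple bond of the ylide is likewise double in the product. The changed group sits directly on a reacting atom: C6 is the alkyne carbon that gains the bond to C3. Each product is a five-membered ring of four carbons and one nitrogen. Going round that ring, the atoms are C3, N2, C8, C1 and C6, with C8 a methylene between N2 and C1.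

Two barriers that lie 1.0 kcal/mol or less apart count as too close to call; every barrier below is an electronic energy in the gas phase; the geometries come from B3LYP-D3(BJ)/def2-SVP for both levels; a barrier means, for both members, the height above the separated molecules.

At M06-2X/def2-TZVP the barrier is 9.6 kcal/mol for the methoxy member and 3.1 kcal/mol for the trifluoromethyl member, a gap of 6.5 kcal/mol with the trifluoromethyl member as the lower.

The barriers at ωB97M-V/def2-TZVP are 9.2 kcal/mol for the methoxy member and 3.0 kcal/mol for the trifluoromethyl member; the trifluoromethyl member's is the lower by 6.2 kcal/mol.

With the change of level the methoxy member's barrier moves by -0.4 kcal/mol and the trifluoromethyl member's by -0.1 kcal/mol; the trifluoromethyl member's barrier less the methoxy member's makes a gap of -6.5 kcal/mol before the change and of -6.2 kcal/mol after, a move of 0.3 kcal/mol.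

For the 218 pairs counted in this class, which 239 reactions make up, the same change of level moves a barrier by 0.4 kcal/mol in the median and a pair's gap by 0.2 kcal/mol, sizes without sign; eight of ten gaps move by 0.3 kcal/mol or less; the order that is called at M06-2X/def2-TZVP, in 131 pairs, stands at ωB97M-V/def2-TZVP in 126, is turned round in none and is too close to call in 5; this pair is among those counted.

For a further pair of this class, carry the gap over from M06-2X/def2-TZVP to ωB97M-V/def2-TZVP unchanged and allow 0.3 kcal/mol, which covers eight cases of ten; a barrier by itself moves by 0.4 kcal/mol in the median, at least twice as far as a gap (0.2 kcal/mol); these numbers leave aside how near either level comes to the truth.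

The gap of this pair moves by 0.3 kcal/mol, which lies within the 0.3 kcal/mol that covers eight cases of ten; the trifluoromethyl member has the lower barrier at M06-2X/def2-TZVP and at ωB97M-V/def2-TZVP alike: the order holds.

How often such an estimate holds was counted on some computed cases of the class; for further cases it may hold less often.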